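`CO[C:4]1=[CH:10][C@@H:8]2[C:2](=O)[O:3][C@H:9]1[C:11](C)=[C:7]2OC>>CO[c:4]1[cH:10][cH:8][c:7](OC)[c:11](C)[cH:9]1.O=[C:2]=[O:3]`

`CO[C:4]1=[CH:10][C@H:8]2[C:2](=O)[O:3][C@@H:9]1[C:11](C)=[C:7]2Br>>CO[c:4]1[cH:10][cH:8][c:7](Br)[c:11](C)[cH:9]1.O=[C:2]=[O:3]`

Read from left to right, both reactions drawn here are of one class: each is a retro-Diels-Alder loss of carbon dioxide from the bicyclic adduct of a 2-pyrone and an alkyne.

Same in both: the skeleton, a six-membered carbon ring whose opposite corners are spanned by a bridge of one carbonyl carbon and one ester oxygen. With labels, the bridgehead C8 holds the carbonyl carbon C2, the bridgehead C9 holds O3, and C2 and O3 are bonded to each other. The ring has two drawn double bonds, C10-C4 and C7-C11. A methoxy group sits on C4 and a methyl group on C11 in both reactions. Two bonds break, C8-C2 and C9-O3, the same two in the methoxy member and the bromo member, and no bond forms between atoms that were apart. O3-C2 rises to a double bond, and the bridge leaves as carbon dioxide. One group differs, and it sits on C7: a methoxy group in the methoxy member, a bromine atom in the bromo member. C7 is the end of neither breaking bond; it is next to C8, which is an end of C8-C2. The ring atoms C4, C10, C8, C7, C11 and C9 stay joined, and each member's second product is a benzene ring with all its substituents still on their drawn atoms.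

Every barrier below is an electronic energy in the gas phase; at 1.0 kcal/mol or less a gap counts as too close to call; either member's barrier starts from the reactant at its lowest located minimum; one set of geometries, from B3LYP-D3(BJ)/def2-SVP, serves both levels.

The methoxy member comes to a barrier of 12.6 kcal/mol at B3LYP-D3(BJ)/def2-SVP, the bromo member to one of 17.9 kcal/mol; between the two lies a gap of 5.3 kcal/mol, the methoxy member being the lower.

At B3LYP-D3(BJ)/def2-TZVP the barrier is 10.8 kcal/mol for the methoxy member and 15.9 kcal/mol for the bromo member; the gap is 5.1 kcal/mol, and the lower barrier is the methoxy member's.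

With the change of level the methoxy member's barrier moves by -1.8 kcal/mol and the bromo member's by -2.0 kcal/mol; the bromo member's barrier less the methoxy member's makes a gap of +5.3 kcal/mol before the change and of +5.1 kcal/mol after, a move of 0.2 kcal/mol.

Taking the counted pairs of the class together, 329 pairs of 247 reactions, a single barrier moves by a median of 1.6 kcal/mol, the gap of a pair by a median of 0.2 kcal/mol, signs left aside; eight of ten gaps stay within 0.3 kcal/mol; of the 129 pairs with a called gap at B3LYP-D3(BJ)/def2-SVP the order is the same at B3LYP-D3(BJ)/def2-TZVP for 111, the other way round for none and too close to call for 18; this pair is one of those counted.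

Turning to a further pair of the class, the gap at B3LYP-D3(BJ)/def2-TZVP is estimated as the gap at B3LYP-D3(BJ)/def2-SVP, plus or minus 0.3 kcal/mol in eight cases of ten; a barrier by itself moves by 1.6 kcal/mol in the median, at least twice as far as a gap (0.2 kcal/mol); the 0.3 kcal/mol comes from the spread of the gaps' moves and says nothing of the error of either level.

Worked on this pair: a move of 0.2 kcal/mol, within the allowance of 0.3 kcal/mol; the pair's order holds: the methoxy member has the lower barrier at B3LYP-D3(BJ)/def2-SVP and at B3LYP-D3(BJ)/def2-TZVP.

How often such an estimate holds was counted on some computed cases of the class; for further cases it may hold less often.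

Outside that comparison, on the same geometries, the more reliable ωB97M-V/def2-TZVP gives barriers of 17.1 kcal/mol for the methoxy member and 23.1 kcal/mol for the bromo member.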